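`c1cn(Cc2cc3c[c:1]([Br:4])ccc3o2)cn1.[Cu:2]<-1(<-[n]2c(cccc2)-c2[n]1cccc2)[N:3]1CCCC1=O`

Look first at what sits next to the copper, Cu2, in this catalytic step: `c1cn(Cc2cc3c[c:1]([Br:4])ccc3o2)cn1.[Cu:2]<-1(<-[n]2c(cccc2)-c2[n]1cccc2)[N:3]1CCCC1=O>>[Cu:2]<-1(<-[n]2c(cccc2)-c2[n]1cccc2)([Br:4])([N:3]1C(CCC1)=O)[c:1]1ccc2oc(cc2c1)Cn1cncc1`. The ligands on Cu2 at the start include bipyridine and a deprotonated pyrrolidinone. The source of energies and coordinates is OrbMol v2, a neural network potential. The pyrrolidinone holds Cu2 through N3, the ring nitrogen beside its carbonyl, and the bipyridine uses both of its ring nitrogens. What happens here is an oxidative addition of an aryl halide to a neutral copper complex. That halide is a benzofuran whose benzene ring carries Br4 on C1, and whose furan ring carries an imidazole through a methylene link. The two drawn molecules make up one complex at the start. As drawn, Cu2-C1 and Cu2-Br4 form, and C1-Br4 breaks. At the end Cu2 carries the bipyridine, the amidate nitrogen, the aryl carbon C1 and Br4, while the imidazole and its methylene link keep their bonds through the step.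

The forecaster saw the structures, the type of step, the method and a remark on the start, and no number. The forecaster read Cu2 as an electron-rich monovalent centre whose donors pushed it toward attack on the carbon-bromine bond, yet it weighed the heavy cost of reaching the trivalent state from a tightly held, filled d shell. It pictured the product as a crowded centre and judged that the new bonds to copper recovered much, but not all, of the price of breaking C1-Br4, which left the end clearly uphill. On the benzofuran it found C1 open, with no ortho group in the way, but without electronic activation, and it took bromide for a middling leaving group, poorer than iodide. It also reckoned that contact between the aryl halide and the flat bipyridine helped the start and was partly lost on the way up, while the gas phase offered nothing to stabilise separating charge. From all of this the forecaster judged that the climb was steep. It drew the saddle point as a late, three-centred arrangement, the step being uphill, with Cu2-C1 almost formed, a little longer than in the product, and C1-Br4 well stretched.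

OrbMol v2 approximates ωB97M-V/def2-TZVPD; a small network taught at that level on like steps corrected the electronic energies. All three points were computed with paired spins, as a singlet. Zero-point energy is left out of the electronic energies. Counting starts at the first minimum, with gas-phase electronic energy. This step carries a barrier that comes to 31.1 kcal/mol. The start is one located arrangement of the partners, in one conformer, which need not be the lowest. At the start the aryl halide lies beside the complex and is not bound to Cu2, so the barrier holds its whole approach. For the barrier the guess was 31.0 kcal/mol, 0.1 kcal/mol too low. The step ends 23.0 kcal/mol above its start, and the guess for end minus start, 15.0 kcal/mol, proved 8.0 kcal/mol too low.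

Now the geometry. C1-Br4 passes from 1.90 Å at the start to 2.25 Å at the saddle point and to 2.94 Å at the end. The forecast of 2.25 Å for C1-Br4 at the saddle point met the computed value. Cu2-C1 runs from 2.05 Å in the transition state to 1.90 Å at the end. On Cu2-C1 in the transition state the forecaster named 1.97 Å, which is 0.08 Å too short. Cu2-Br4 runs from 2.37 Å in the transition state to 2.31 Å at the end. Cu2-N3 runs from 1.96 Å in the transition structure to 1.88 Å at the end. The angle C1-Cu2-Br4 is 61° at the saddle and 88° at the end. The angle N3-Cu2-C1 goes from 93° at the saddle point to 84° at the end. At the end of this step one nitrogen of the chelating ligand is held only loosely by copper.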